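`Fc1cc(F)cc(/[CH:5]=[CH:1]/[CH:3]=[CH:9]\[CH:8]=[CH2:4])c1`

Start with what you can read off the drawing. One end of the chain, C5, carries one hydrogen and an aryl ring with two fluorine atoms, each meta to the ring carbon joined to C5. The other end, C4, is a methylene end with no substituent. The reaction as drawn is `Fc1cc(F)cc(/[CH:5]=[CH:1]/[CH:3]=[CH:9]\[CH:8]=[CH2:4])c1>>Fc1cc(F)cc([C@@H:5]2[CH2:4][CH:8]=[CH:9][CH:3]=[CH:1]2)c1`.

As drawn, from left to right, this step is a 6 pi electrocyclic ring closure.

What is the reactant, then? It is a chain of six carbons, running C5, C1, C3, C9, C8, C4, with double and single bonds in alternation. The double bonds are C1-C5, C9-C3 and C4-C8; the single bonds between them are C3-C1 and C8-C9. Does the drawing fix the shape of these double bonds? For two of them, yes. C1-C5 is trans: the aryl ring and C3 lie on opposite sides of it. C9-C3 is cis: C1 and C8 lie on the same side of it.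

Which bonds change? C4-C5 forms, joining the two ends of the chain. C1-C5 drops to a single bond. C9-C3 drops to a single bond. C4-C8 drops to a single bond. C3-C1 rises to a double bond. C8-C9 rises to a double bond. No bond breaks, and no hydrogen changes its carbon.

What is new in the product? It has a six-membered ring, closed by C4-C5. C5 now bears the aryl ring, its hydrogen, C1 and C4, and it is a stereocentre, drawn as one configuration. C4 is now a ring methylene.

Geometries from B3LYP-D3(BJ)/def2-SVP; on them electronic energies in the gas phase, barriers from the reactant at its lowest located minimum. 28.0 kcal/mol at B3LYP-D3(BJ)/def2-SVP, 28.5 kcal/mol at B3LYP-D3(BJ)/def2-TZVP: this step's barrier moves by +0.5 kcal/mol between the two. Over 171 steps of the class, computed alike, that change has a median of +0.6 kcal/mol; its middle eight tenths run from +0.1 kcal/mol to +1.0 kcal/mol: this step lies inside that span. A next step of this class computed alike: its barrier at B3LYP-D3(BJ)/def2-SVP plus the class's median, give or take 0.5 kcal/mol, is what to expect at B3LYP-D3(BJ)/def2-TZVP: it held in eight of ten or more of these steps. This step's own sum, 28.6 kcal/mol, misses its barrier at B3LYP-D3(BJ)/def2-TZVP by 0.1 kcal/mol: within the allowance.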